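`CO/[CH:7]=[CH:4]/[CH:2]=[CH2:3].C/[CH:9]=[CH:6]/[N+](=O)[O-]`

One group differs, and only one: C6 of the partner bears a nitro group in `C/C=C/[N+](=O)[O-]` and a formyl group in `C/C=C/C=O`. The other molecule is `[CH2:3]=[CH:2]/[CH:4]=[CH:7]/OC` in both reactions, the diene whose ends are C3 and C7. For the nitro member the step reads `CO/[CH:7]=[CH:4]/[CH:2]=[CH2:3].C/[CH:9]=[CH:6]/[N+](=O)[O-]>>CO[C@@H:7]1[CH:4]=[CH:2][CH2:3][C@H:6]([N+](=O)[O-])[C@H:9]1C`. Where does the change sit relative to the reacting atoms? C6 is itself one of them: C3-C6 forms there, and C7-C9 forms at C9, the atom next door, in the same step. Meanwhile C2-C4 rises to a double bond, and C3-C2, C4-C7 and C6-C9 drop to single bonds. The changed group therefore stands directly on an atom that gains a bond. In both members the reacting atoms form a ring of six atoms at the transition state, endo.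

Three things stay unknown from the drawing alone. How high is the barrier with each group? What happens at the two new bonds, at the atom that carries the group and at its neighbour? Where does the step end?

An energy needs its terms stated: energies are given in electronic energy at ωB97M-V/def2-TZVP//B3LYP-D3(BJ)/def2-SVP in the gas phase, unless something else is named, and a barrier is counted from the separated molecules. In the calculation, going from the formyl member to the nitro member lowers the barrier in electronic energy above the separated molecules at ωB97M-V/def2-TZVP//B3LYP-D3(BJ)/def2-SVP in the gas phase by 2.1 kcal/mol, from 20.6 kcal/mol to 18.5 kcal/mol.

That figure alone leaves the saddle points unseen, and each has to be inspected bond by bond. How long is C3-C6, the bond at the changed atom? C3-C6 at the transition state of the formyl member, 2.26 Å, is longer than that bond at the transition state of the nitro member, 2.19 Å. A length is one gauge of a forming bond, and the other needs a definition: by bond order is meant the Wiberg bond order in the IAO basis, at B3LYP-D3(BJ)/def2-SVP. How much of its change has C3-C6 made? The share of its change in bond order that C3-C6 has made at the transition state of the formyl member, 34%, and that at the transition state of the nitro member, 36%, are about the same.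

That leaves C7-C9, at the neighbour of C6. What do its length and its bond order show? C7-C9 at the transition state of the formyl member, 2.13 Å, is shorter than that bond at the transition state of the nitro member, 2.22 Å, and the share of its change in bond order that C7-C9 has made at the transition state of the nitro member, 37%, is smaller than that at the transition state of the formyl member, 43%.

How do the two new bonds stand against each other inside one member? C3-C6 at the transition state of the nitro member, 2.19 Å, and C7-C9, 2.22 Å, are about the same, and C7-C9 and C3-C6 are about equally far along at the transition state of the nitro member. With the formyl group on C6, C7-C9 at the transition state of the formyl member, 2.13 Å, is shorter than C3-C6, 2.26 Å.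

And where on the path do the two saddle points lie? The transition state is early in both members.

The last open question concerns the end of the step. As computed, the reaction energy in electronic energy between the separate, relaxed molecules of the two sides at ωB97M-V/def2-TZVP//B3LYP-D3(BJ)/def2-SVP in the gas phase for the nitro member, -43.5 kcal/mol, is lower than that for the formyl member, -38.5 kcal/mol.

Does the C3-C6 distance at the transition state go along with the barrier here?

In this pair the lower barrier in electronic energy above the separated molecules at ωB97M-V/def2-TZVP//B3LYP-D3(BJ)/def2-SVP in the gas phase goes with the shorter C3-C6 distance at the transition state.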